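Question: for the step `C[Si](C)(C)/[CH:3]=[CH:9]/[C:7](=[OH+])[CH:4]=[CH2:1]>>C[Si](C)(C)[C@@H:3]1[CH2:1][CH+:4][C:7](O)=[CH:9]1`, how high is the barrier and what does the transition state look like?

The forecaster could see the drawn structures, the bonds that change, the level and the medium, and could see no number of the calculation. The drawing alone shows a chain of five carbons, running from C1 through C4, C7 and C9 to C3. A hydroxyl group stands on C7, and the oxygen carries the positive charge in the open cation. A trimethylsilyl group stands on C3. One bond forms, C1-C3, and it joins the two ends of the chain. C1-C4 and C9-C3, both drawn double in the open cation, each drop to a single bond in the same step, as does the double bond from C7 to oxygen, while C7-C9 rises to a double bond. The product as drawn holds a five-membered ring. Its positive charge is drawn on C4, and the silyl group stays on C3.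

The forecaster pictured this as the electrocyclic closure of a pentadienyl cation. It reasoned that the charge in the ring would spread over C4, C7 and C9. The forecaster argued that the silyl group should stabilise the charge on neighbouring C9, in the product and also in the transition state. It concluded that this would pull the barrier down. The forecaster also reasoned that the cation was already formed and that the closure would only shift pi electrons into a sigma bond. Both arguments should keep the barrier small, in the forecaster's view. At the transition state it pictured a partly formed C1-C3 bond, still stretched past a full single bond, between ends that had changed little. It expected bond formation and the shift of charge to run in step, so the transition state should sit midway between the open cation and the closed ring.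

Now the calculation. For all that follows, unless something else is named, an energy here is a free energy (harmonic, 1 M) at B3LYP-D3(BJ)/def2-TZVP on geometries from B3LYP-D3(BJ)/def2-SVP in the gas phase, and a barrier is counted from the reactant at its lowest located minimum. The path runs in one stage, over a saddle point with a single imaginary frequency of 429i cm-1. The climb to that saddle point comes out as a 20.5 kcal/mol barrier in free energy (harmonic, 1 M) above the reactant at its lowest located minimum at B3LYP-D3(BJ)/def2-TZVP//B3LYP-D3(BJ)/def2-SVP in the gas phase. The blind forecast of 14.0 kcal/mol for the barrier in free energy (harmonic, 1 M) above the reactant at its lowest located minimum at B3LYP-D3(BJ)/def2-TZVP//B3LYP-D3(BJ)/def2-SVP in the gas phase came out 6.5 kcal/mol too low. Across the whole step the calculation arrives at a reaction energy in free energy (harmonic, 1 M) between the separate, relaxed molecules of the two sides at B3LYP-D3(BJ)/def2-TZVP//B3LYP-D3(BJ)/def2-SVP in the gas phase that comes to -7.5 kcal/mol.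

The geometry comes next. The optimised structures have C1-C3 measuring 1.53 Å at the product end of the path and C1-C3 measuring 2.05 Å at the transition state. The forecast of 2.15 Å for C1-C3 came out 0.10 Å too long, which counts as a hit.

Charges are IAO charges and bond orders are Wiberg bond orders in the IAO basis, at B3LYP-D3(BJ)/def2-SVP. The ends of the chain carry charge: the calculation places -0.15 e on C1 at the reactant end of the path and -0.19 e on C1 at the transition state. The opposite end has -0.26 e on C3 at the reactant end of the path and -0.31 e on C3 at the transition state.

The bonds themselves remain. The new ring bond shows a bond order of 0.48 for C1-C3, and C1-C3 has made 46% of its change in bond order. The two carbon-carbon bonds drawn double in the open cation show a bond order of 1.40 for C1-C4 and a bond order of 1.41 for C9-C3. C4-C7, drawn single on both sides of the step, shows a bond order of 1.35 for C4-C7. The blind forecast that the transition state would be central holds: the saddle point is central.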